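In `C[C:7](=[O:2])C(N)C[CH:8](O)O` a ketone and a geminal diol stand on one open chain. The ketone carbon C7 bears a methyl group and is doubly bonded to O2; the diol carbon C8 bears two hydroxyl groups and the hydrogen H8. The step as drawn is `C[C:7](C(N)C[CH:8](O)O)=[O:2]>>C[C:7]1([OH:2])C(N)C[C:8]1(O)O`. Steps of two public data sets, computed anew, with the same pattern of forming, breaking and order-changing bonds between the same elements make up its class. Two further carbons lie between C7 and C8. The one next to C7 bears an amino group and a hydrogen, and the one next to C8 is a methylene group. Neither structure has a formal charge, and the step is an isomerisation of one molecule with no partner. Four bonds change, all among the atoms C7, O2, H8 and C8. C8-H8 breaks and O2-H8 forms, which passes H8 from carbon to oxygen. C8-C7 forms, a new carbon-carbon bond between the diol carbon and the ketone carbon. C7-O2 drops to a single bond. At the saddle point the reacting atoms form a ring of four atoms: C7, O2, H8 and C8. The bonds of the amino group, the methyl group and the two hydroxyl groups on C8 are absent from the list of changes. The product `C[C:7]1([OH:2])C(N)C[C:8]1(O)O` has a new ring of four carbons, made up of C7, the amino-bearing carbon, the methylene carbon and C8. C7 now bears a hydroxyl group, made of O2 and the former H8, beside its methyl group, and C8 bears two hydroxyl groups and no hydrogen. On geometries from B3LYP-D3(BJ)/def2-SVP throughout: electronic energies in the gas phase, with barriers from the minimum at the reactant end of the path. Between M06-2X/def2-TZVP and ωB97M-V/def2-TZVP this step's barrier moves by -0.5 kcal/mol: from 89.6 kcal/mol to 89.1 kcal/mol. Over 95 steps of the class, computed alike, that change has a median of -0.4 kcal/mol; its middle eight tenths run from -1.8 kcal/mol to +0.6 kcal/mol: this step lies inside that span. Between M06-2X/def2-TZVP and ωB97M-V/def2-TZVP the class's median move is small, -0.4 kcal/mol: on a next step of this class computed alike it is the allowance that counts: 1.4 kcal/mol around the barrier at M06-2X/def2-TZVP with the median added, as in eight of ten or more of these steps. On this step itself 89.6 kcal/mol with the median added gives 89.2 kcal/mol, 0.1 kcal/mol from the 89.1 kcal/mol at ωB97M-V/def2-TZVP: within that allowance; taken as it is, the barrier at M06-2X/def2-TZVP misses that at ωB97M-V/def2-TZVP by 0.5 kcal/mol; this step is itself among the 95 steps counted.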